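Start with what is drawn. The acceptor is `C[C:2]#[C:9]C`, a triple bond between C2 and C9 with one methyl group on each of the two carbons. The hydrogen source is `C[NH:6][CH3:4]`, where N6 carries H6 and two methyl groups; one of these methyl groups is C4, and it holds H4. The products are `[CH2:4]=[N:6]C` and `C/[CH:2]=[CH:9]\C`. Reading the two sides against each other, two bonds to hydrogen break and two form. C4-H4 breaks and N6-H6 breaks. H4-C2 forms and H6-C9 forms. C4-N6 rises to a double bond, and C9-C2 drops to a double bond. The reacting atoms C4, H4, C2, C9, H6 and N6 close a ring of six atoms at the transition state.

What would one expect from these structures alone? The forecaster reasoned that both hydrogens move in the same cyclic motion, so the path should run through a single transition state in one stage. The forecaster judged the step to release some energy, and it expected a transition state close to the middle of the bond changes. On timing, the forecaster argued that the lone pair on nitrogen becomes free to build the imine only as H4 departs, so the breaking of C4-H4 should come before the forming of H4-C2. The forecaster thought that neither partner bears a group that would help the ring along, and it expected a high barrier.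

Now the calculation, followed from the reactant end to the product end. Two conventions come in here: energies are given in electronic energy at B3LYP-D3(BJ)/def2-SVP in the gas phase, unless something else is named, and a barrier is counted from the complex of the two partners, and bond orders are Wiberg bond orders in the IAO basis and charges are IAO charges.

The place to look at on the way is the top of the climb, where each hydrogen sits between the atom it leaves and the carbon it goes to: at 40% of the stretch of the path in which the bonds change the electronic energy at B3LYP-D3(BJ)/def2-SVP in the gas phase is 39.5 kcal/mol above the complex of the two partners, with H4-C2 at 1.37 Å (bond order 0.44), H6-C9 at 1.47 Å (0.33), C4-H4 at 1.35 Å (0.49), N6-H6 at 1.19 Å (0.58). The height of this point is the quantity that counts for a chemist, and the path's own level yields a barrier of 39.5 kcal/mol in electronic energy above the complex of the two partners at B3LYP-D3(BJ)/def2-SVP in the gas phase. On the same geometry, the second method returns a barrier of 48.2 kcal/mol in electronic energy above the complex of the two partners at ωB97M-V/def2-TZVP//B3LYP-D3(BJ)/def2-SVP in the gas phase. As to that height, the blind forecast of 42.0 kcal/mol for the barrier in electronic energy above the complex of the two partners at B3LYP-D3(BJ)/def2-SVP in the gas phase lies 2.5 kcal/mol over the calculated value.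

Where in the course of the bond changes does the top stand? The blind forecast that the transition state would be central holds: judged by how far the bond changes have come, the transition state is central.

Next comes the question of how the two breaking bonds of the amine relate to each other. In the computed path, along the path C4-H4 and N6-H6 change together. For the hydrogen that travels from carbon to carbon, the blind forecast that C4-H4 would change before H4-C2 along the path stays open: the calculation does not settle it.

The number of stages is the remaining point of the path's form: the forecast that the path would run in one stage holds: the path has a single stage.

What is left is the product end, where the thing to look at is how the two hydrogens stand on C2 and C9 and how distant C4 and N6 have become from them: at 97% of the stretch of the path in which the bonds change the electronic energy at B3LYP-D3(BJ)/def2-SVP in the gas phase is 3.4 kcal/mol above the complex of the two partners, with H4-C2 at 1.10 Å (bond order 0.89), H6-C9 at 1.10 Å (0.88), C4-H4 at 1.91 Å (0.05), N6-H6 at 1.86 Å (0.06).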